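A: Read the groups off `CC(=O)c1ccc([C:6](=[CH2:3])[CH2:7][O:5][C:2](C)=[S:9])cc1>>CC(=O)c1ccc([C:6]([CH2:3][S:9][C:2](C)=[O:5])=[CH2:7])cc1`. C2 bears a methyl group, is double-bonded to S9 and single-bonded to O5. C7 links O5 to C6. C6 bears a benzene ring with an acetyl group para to it, and C3 is the methylene end double-bonded to C6.

B: Which bonds must change?

A: S9-C3 forms and O5-C7 breaks. As drawn, C2-O5 rises to a double bond and C7-C6 rises to a double bond, while S9-C2 drops to a single bond and C6-C3 drops to a single bond.

A: The step drawn here, read from left to right, is a concerted [3,3] rearrangement of an O-allylic thiono compound to the S-allylic thiolo compound.

B: What would one predict from the structures alone?

A: The forecaster reasoned that both changes would belong to one six-membered cyclic electron shift. It expected one transition state and no intermediate, so the path should run in one stage.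

B: And the position of the transition state?

A: The forecaster reasoned that gaining a carbon-oxygen double bond for a carbon-sulfur one would pull the transition state toward the reactant side, but it judged that the ring would stay fairly symmetric and the transition state central.

B: The sequence of the two bonds?

A: The forecaster reasoned that sulfur could form a long bond, so S9-C3 could stay long at the transition state. It expected the ring on C6 to stabilize allylic radical or cationic character as O5-C7 stretched, a premise that is probably mistaken, since that character would sit on C3 and C7, not on the middle carbon that bears the ring. On the forecaster's reasoning, O5-C7 should then change before S9-C3.

B: And the height of the barrier?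

A: The forecaster reasoned that the acetyl group would do little to the allyl unit. It expected a barrier within reach of moderate heating.

B: On what footing do we follow the path?

A: Throughout, barriers are counted from the minimum at the reactant end of the path; unless something else is named they are given in electronic energy, in the gas phase, at B3LYP-D3(BJ)/def2-SVP. The path computed for this step runs through the chair saddle point. The charges are IAO charges and the bond orders are of Wiberg's kind, in the IAO basis.

B: Where do S9-C3 and O5-C7 stand on the rising part of the path?

A: 26% into the stretch of the path in which the bonds change, the electronic energy at B3LYP-D3(BJ)/def2-SVP in the gas phase stands at 28.2 kcal/mol above the minimum at the reactant end of the path; S9-C3 is 2.61 Å long (bond order 0.23), O5-C7 is 1.80 Å long (0.55).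

B: Where does the transition state lie?

A: The transition state comes at 33% of the stretch of the path in which the bonds change. The blind forecast that the transition state would be central holds: judged by how far the bond changes have come at the transition state, 41% on average (under 40% early, over 60% late), the transition state is central; the per cent of the stretch says where it lies on the way, which is another measure.

B: How high is that saddle point?

A: The saddle point carries a 32.5 kcal/mol barrier in electronic energy above the minimum at the reactant end of the path at ωB97M-V/def2-TZVP//B3LYP-D3(BJ)/def2-SVP in the gas phase. Beside it stands a 28.9 kcal/mol barrier in electronic energy above the minimum at the reactant end of the path at B3LYP-D3(BJ)/def2-SVP in the gas phase. The blind forecast of 26.0 kcal/mol for the barrier in electronic energy above the minimum at the reactant end of the path at B3LYP-D3(BJ)/def2-SVP in the gas phase came out 2.9 kcal/mol too low.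

B: Do the two drawn bonds change in sequence?

A: The blind forecast that O5-C7 would change before S9-C3 along the path has the numbers leaning its way: they put O5-C7 ahead, though not by enough on every measure for a firm call.

B: And the shape of the path as a whole?

A: The forecast that the path would run in one stage holds: along the path the bonds change in one stage.

B: Past the saddle point, what do S9-C3 and O5-C7 show?

A: 74% into the stretch of the path in which the bonds change, the electronic energy at B3LYP-D3(BJ)/def2-SVP in the gas phase stands at 15.7 kcal/mol above the minimum at the reactant end of the path; S9-C3 is 2.20 Å long (bond order 0.75), O5-C7 is 2.32 Å long (0.08). The point at 74% of that stretch is not the path's end: its energy stands 27.4 kcal/mol above the minimum at the product end of the path. The calculation gives a reaction energy in electronic energy between the minima at the two ends of the path at B3LYP-D3(BJ)/def2-SVP in the gas phase that comes to -11.7 kcal/mol.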